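The step is drawn as `CC[C:4](C)=[N+:5]=[N-:2].CCO[C:6]#[CH:8]>>CCO[C:6]1=[CH:8][C@@:4](C)(CC)[N:5]=[N:2]1`. The step drawn here, read from left to right, is a 1,3-dipolar cycloaddition of a diazo compound to an alkyne. In the diazo compound, C4 carries a methyl and an ethyl group and is doubly bonded to N5, the central nitrogen, which bears a formal positive charge; N2, at the end of the chain, bears a formal negative charge. In the alkyne, an ethoxy group is attached through its oxygen to C6, and C8, at the other end of the triple bond, carries one hydrogen. The product side shows one neutral molecule with a ring of five atoms: C4, N5, N2, C6 and C8. Two bonds are new there. C4-C8 joins the alkyl-bearing carbon of the diazo compound to the hydrogen-bearing carbon of the alkyne, and N2-C6 joins the end nitrogen to the ethoxy-bearing carbon. No bond between two atoms is gone altogether as drawn. C4-N5 drops to a single bond. C8-C6 drops to a double bond. C4 is the one ring atom that carries no double bond, and its four different groups, methyl, ethyl, N5 and C8, make it a stereocentre, drawn in one defined configuration. Both reaction energies are taken between the separate, relaxed molecules of the two sides, the reactant side's energy being taken off the product side's; in this class two molecules become one; the level is B3LYP-D3(BJ)/def2-SVP in the gas phase, for geometries and harmonic frequencies too; each species counts as an ideal gas at 1 atm, 298.15 K. The electronic reaction energy of this step, -65.9 kcal/mol, becomes -47.0 kcal/mol in free energy: the correction amounts to +18.9 kcal/mol. Two molecules end as one, so free motion has turned into vibration: the entropy term alone comes to +15.6 kcal/mol; zero-point energy and thermal enthalpy make up the other +3.3 kcal/mol of the correction. Taking every class together, over 22,021 computed steps in which two molecules become one, none larger than 28 non-hydrogen atoms, the median correction is +18.1 kcal/mol, four in five from +16.1 kcal/mol to +19.7 kcal/mol; a step of an unknown class can go by this: add 18.1 kcal/mol to its electronic reaction energy, give or take 2.0 kcal/mol. That count is mostly of cycloadditions, though, and a whole class of any kind can lie outside its margin, often at about 15 kcal/mol. Counting this class alone, 479 steps give a median correction of +17.6 kcal/mol, four in five between +15.8 kcal/mol and +19.3 kcal/mol; the step told here stands inside that range. The finer rule puts the reaction energy in free energy of a further step of the class at its electronic reaction energy plus 17.6 kcal/mol, margin 1.8 kcal/mol (how far that range reaches from its median); the margins told here describe the correction's spread, not the reaction energy's accuracy. This step by the coarser rule: -47.8 kcal/mol, against -47.0 kcal/mol from the calculation, a gap of 0.8 kcal/mol, inside that rule's margin of 2.0 kcal/mol. With the class known, -65.9 kcal/mol plus 17.6 kcal/mol comes to -48.3 kcal/mol, which leaves 1.3 kcal/mol to the computed -47.0 kcal/mol, inside the class's margin of 1.8 kcal/mol; of the two the rule by the count of molecules lands nearer.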